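`CCOc1cccc([C:9]#[N+:7][S-:1])c1.Cl[C:8]#[CH:3]`

On C9 of `CCOc1cccc([C:9]#[N+:7][S-:1])c1` sits a benzene ring, and that ring carries an ethoxy group in the meta position relative to C9. C9 is joined by a triple bond to N7, which bears a formal positive charge, and N7 is joined to S1, which bears a formal negative charge and carries no substituent. The three atoms C9, N7 and S1 therefore make up the reacting part of this molecule, with the aryl group at its carbon end and a bare sulfur at the other end. The partner, `Cl[C:8]#[CH:3]`, is chloroethyne: two carbons joined by a triple bond, with a chlorine atom on C8 and a hydrogen atom on C3.

In the reaction `CCOc1cccc([C:9]#[N+:7][S-:1])c1.Cl[C:8]#[CH:3]>>CCOc1cccc(-[c:9]2[n:7][s:1][c:8](Cl)[cH:3]2)c1`, two bonds form: C9-C3 joins the aryl-bearing carbon of one molecule to the hydrogen-bearing carbon of the other, and S1-C8 joins the sulfur to the chlorine-bearing carbon. C9-N7 and C3-C8, each drawn as a triple bond in its reactant, are ring bonds in the product. The product ring has five atoms, three carbons, one nitrogen and one sulfur, so the product is an isothiazole, `CCOc1cccc(-[c:9]2[n:7][s:1][c:8](Cl)[cH:3]2)c1`. Read round the ring, the atoms run C9, N7, S1, C8, C3, and back to C9. The aryl group stays on C9, which is now a ring carbon flanked by N7 and C3, and the ethoxy group keeps its meta position relative to C9 on the benzene ring. The chlorine atom stays on C8, between S1 and C3. The hydrogen atom stays on C3, between C8 and C9.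

A card of this reaction's class is counted over 41 reactions that we have computed ourselves, each with a path that joins its two ends; each is, as drawn, a 1,3-dipolar cycloaddition of a nitrile sulfide to an alkyne; all of them are computed here along the path that bonds the substituted carbon of the alkyne to the sulfur end of the dipole, and pair a nitrile sulfide with a terminal alkyne; the card was counted without this reaction, of which the same holds. A barrier counts from the separated molecules; all energies are electronic, at ωB97M-V/def2-TZVP//B3LYP-D3(BJ)/def2-SVP in the gas phase. Eight of ten barriers of the card lie between 5.6 kcal/mol and 11.5 kcal/mol; the median, 8.4 kcal/mol, is the estimate for this reaction. Tried on its own members, each left out in turn, the median of the others misses the calculated barrier by 1.9 kcal/mol on the mean; 44% of these estimates lie within two kcal/mol. Calculated, this reaction's barrier is 13.4 kcal/mol. Against the card's middle eight tenths this barrier lies over the span's upper end. The estimate is 5.0 kcal/mol too low; this miss is larger than the card's mean error, 1.9 kcal/mol. At the saddle point, for C9-C3 the card's middle eight tenths run from 2.16 Å to 2.36 Å; the median of all, 2.24 Å, is the estimate; the calculated length, 2.31 Å, lies 0.07 Å from it; for S1-C8 the card's middle eight tenths run from 2.71 Å to 3.32 Å; the median of all, 2.85 Å, is the estimate; the calculated length, 2.76 Å, lies 0.09 Å from it. S1-C8 is the longer of the two forming bonds in the card's estimate and in the calculation alike. The saddle point is early, judged by how far the bond changes have come.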